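Look at the starting molecule, `[H]/N=[C:3](\[NH2:8])[CH:4](O)[C:7](C)=[CH2:2]`, and read off what sits around the reacting atoms. C4 is the hub: it carries a hydroxyl group, it is bonded to the amidine carbon C3 on one side and to the alkene carbon C7 on the other. C3 bears an imine nitrogen and the amino nitrogen N8, and N8 holds the hydrogen H8. C7 carries a methyl group and is doubly bonded to the methylene end C2.

What has to happen to reach `C[C:7]([CH3:2])=[CH:4]O` and `N=[C:3]=[NH:8]`? H8 changes its partner: N8-H8 breaks and C2-H8 forms. C4-C3 breaks, and that is what parts the molecule into two. In the drawn structures C3-N8 rises to a double bond, C4-C7 rises to a double bond, and C7-C2 drops to a single bond. Count the atoms involved, C2, H8, N8, C3, C4 and C7: at the saddle point the reacting atoms form a ring of six.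

The saddle point and the minima on both sides of it were optimised at B3LYP-D3(BJ)/def2-SVP; every other level named below is a single point on those geometries. So here are the questions for today. How high is the barrier of this step? And what does it do to the number when you go from the level of the geometries to each of the others?

You need a convention before any energy is spoken: unless something else is named, an energy here is an electronic energy at B3LYP-D3(BJ)/def2-SVP in the gas phase, and a barrier is counted from the minimum at the reactant end of the path.

Now the shifts, one level at a time. Begin with the same basis set, where set against B3LYP-D3(BJ)/def2-SVP, B3LYP/def2-SVP//B3LYP-D3(BJ)/def2-SVP raises the barrier, counted from the minimum at the reactant end of the path, by 1.1 kcal/mol, both in electronic energy in the gas phase. Next, what of the first level with the other basis set? There, set against B3LYP-D3(BJ)/def2-SVP, M06-2X/def2-TZVP//B3LYP-D3(BJ)/def2-SVP raises the barrier, counted from the minimum at the reactant end of the path, by 6.3 kcal/mol, both in electronic energy in the gas phase. And for the remaining one, set against B3LYP-D3(BJ)/def2-SVP, ωB97M-V/def2-TZVP//B3LYP-D3(BJ)/def2-SVP raises the barrier, counted from the minimum at the reactant end of the path, by 5.0 kcal/mol, both in electronic energy in the gas phase.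

With the shifts in hand you can take the barriers themselves, in the same order of levels: the barrier in electronic energy above the minimum at the reactant end of the path in the gas phase, always with the saddle point and the minima on both sides as optimised at B3LYP-D3(BJ)/def2-SVP, comes to 51.1 kcal/mol at B3LYP-D3(BJ)/def2-SVP, 52.2 kcal/mol at B3LYP/def2-SVP, 57.3 kcal/mol at M06-2X/def2-TZVP and 56.1 kcal/mol at ωB97M-V/def2-TZVP.

One question is left. How do the two ends of the path compare in energy? The calculation gives a 10.8 kcal/mol reaction energy in electronic energy between the minima at the two ends of the path at B3LYP-D3(BJ)/def2-SVP in the gas phase. For the next level you have an 8.6 kcal/mol reaction energy in electronic energy between the minima at the two ends of the path at B3LYP/def2-SVP//B3LYP-D3(BJ)/def2-SVP in the gas phase. Then comes a 12.9 kcal/mol reaction energy in electronic energy between the minima at the two ends of the path at M06-2X/def2-TZVP//B3LYP-D3(BJ)/def2-SVP in the gas phase. The series closes with a 13.6 kcal/mol reaction energy in electronic energy between the minima at the two ends of the path at ωB97M-V/def2-TZVP//B3LYP-D3(BJ)/def2-SVP in the gas phase.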